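Notes to self on this ring closure, starting from what is drawn. The first partner is `[O:1]=[CH:3]O`: its carbon C3 carries a hydrogen, a hydroxyl group and the doubly bonded oxygen O1. The second partner is `C/[N:9]=[N:4]/N`: N9 carries a methyl group, N4 carries an amino group, and the two nitrogens share a double bond. The product `CN1OC(O)N1N` is a four-membered ring made of two nitrogens, one oxygen and one carbon. The full labelled reaction is `O[CH:3]=[O:1].C/[N:9]=[N:4]/N>>C[N:9]1[O:1][CH:3](O)[N:4]1N`. Two bonds form, namely N4-C3 and N9-O1. C3-O1 drops to a single bond, and N4-N9 drops to a single bond.

What would one expect from the drawing alone? The forecaster reasoned that two double bonds closing a small ring should avoid a synchronous path, so the new bonds would form one after the other. It reasoned that the amino lone pair would make N4 the nucleophilic site (a mistake, since that lone pair donates through the double bond to the far nitrogen, N9) and that C3 would be the electrophilic one. Attack of N4 on C3 was therefore expected to come ahead of the N9-O1 closure, with O1 expected to take up negative charge and then swing round to N9. The forecaster pictured a single saddle point with ring closure following without a barrier of its own, so the path would run in two stages. The forecaster thought the saddle would come late on the overall coordinate. The barrier should be high, the forecaster argued, since two strong pi systems would be given up and a charge-separated saddle would get no help from a surrounding medium.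

Now the calculation. Conventions before anything else: what follows is electronic energy at B3LYP-D3(BJ)/def2-SVP in the gas phase wherever nothing else is named, with each barrier counted from the complex of the two partners. Also, by bond order is meant the Wiberg bond order in the IAO basis, by charge the IAO charge.

Start at the reactant end and look at the distances between the atoms that are to be joined: at 5% of the stretch of the path in which the bonds change the electronic energy at B3LYP-D3(BJ)/def2-SVP in the gas phase is 34.6 kcal/mol above the complex of the two partners, with N4-C3 at 2.13 Å (bond order 0.10), N9-O1 at 2.41 Å (0.02).

Next thing to look at is the top of the profile. Where is it? The transition state lies at 63% of the stretch of the path in which the bonds change. On the position of the saddle, the blind forecast that the transition state would be late does not hold: judged by how far the bond changes have come, the transition state is central. The climb to it comes out as a barrier of 85.6 kcal/mol in electronic energy above the complex of the two partners at B3LYP-D3(BJ)/def2-SVP in the gas phase. A single-point energy on the same geometry yields a barrier of 87.4 kcal/mol in electronic energy above the complex of the two partners at ωB97M-V/def2-TZVP//B3LYP-D3(BJ)/def2-SVP in the gas phase. The blind forecast of 38.0 kcal/mol for the barrier in electronic energy above the complex of the two partners at B3LYP-D3(BJ)/def2-SVP in the gas phase was 47.6 kcal/mol too low.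

How do the two new bonds stand relative to each other? The computed bond orders say that at the transition state, N9-O1 is less advanced than N4-C3. Along the path, N4-C3 reaches half of its change at 49% of the stretch of the path in which the bonds change, and N9-O1 reaches half of its change at 65% of that stretch. Regarding the sequence: the blind forecast that N4-C3 would change before N9-O1 along the path has the numbers leaning in its favour: they put N4-C3 ahead, though not by enough on every measure for a firm call. As to the shape of the path, the forecast that the path would run in two stages does not hold: along the path the bonds change in one stage.

Finally the product end, where the ring atoms are the thing to check: at 97% of the stretch of the path in which the bonds change the electronic energy at B3LYP-D3(BJ)/def2-SVP in the gas phase is 66.1 kcal/mol above the complex of the two partners, with N4-C3 at 1.50 Å (bond order 0.91), N9-O1 at 1.67 Å (0.86).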